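The drawing to start from is `C/[N+:1]([O-:3])=[CH:5]/c1cccc(Cl)c1.FC(F)(F)[C:2]#[C:4]C(F)(F)F>>C[N:1]1[O:3][C:4](C(F)(F)F)=[C:2](C(F)(F)F)[C@H:5]1c1cccc(Cl)c1`. On the left, N1 carries a methyl group and a formal positive charge, and O3, bonded to N1, carries a formal negative charge. C5 is double-bonded to N1 and bears one hydrogen and a phenyl ring with a chlorine in the meta position. In the other partner, C2 and C4 are the two ends of a triple bond, and each of them carries a trifluoromethyl group. Comparing the two sides of the drawing, C5-C2 forms and O3-C4 forms. C5-N1 drops to a single bond, and C2-C4 drops to a double bond. The product holds a ring of five atoms, running N1, O3, C4, C2, C5 and back to N1.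

The step drawn here, read from left to right, is a 1,3-dipolar cycloaddition of a nitrone to an alkyne.

How high is the pass between the two sides? When a chemist asks for the barrier of this step, which number is the right one to quote? Which kind of energy is meant, and from which starting point is it counted?

For the figures that come next, energies are given in electronic energy at ωB97M-V/def2-TZVP//B3LYP-D3(BJ)/def2-SVP in the gas phase and a barrier is counted from the separated molecules, unless something else is named. In the calculation the step has a barrier that comes to 3.8 kcal/mol in electronic energy above the separated molecules at ωB97M-V/def2-TZVP//B3LYP-D3(BJ)/def2-SVP in the gas phase.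

That figure is the bare electronic energy, and the first correction to it comes from vibration. Zero-point energy is the energy of vibration that every molecule keeps even in its lowest state. With that term included, the step has a barrier that comes to 4.5 kcal/mol in electronic energy with zero-point energy above the separated molecules at ωB97M-V/def2-TZVP//B3LYP-D3(BJ)/def2-SVP in the gas phase. Enthalpy comes next, and the same saddle point shows a barrier that comes to 4.2 kcal/mol in enthalpy above the separated molecules at ωB97M-V/def2-TZVP//B3LYP-D3(BJ)/def2-SVP in the gas phase.

What happens on the move to free energy? Here the step has a barrier that comes to 17.3 kcal/mol in free energy (harmonic, 1 atm) above the separated molecules at ωB97M-V/def2-TZVP//B3LYP-D3(BJ)/def2-SVP in the gas phase. The same move can be followed at the level of the geometry: going from electronic energy to free energy (harmonic, 1 atm) at B3LYP-D3(BJ)/def2-SVP in the gas phase raises the barrier, counted from the separated molecules, by 13.5 kcal/mol. The low modes can be treated in another way, and that treatment gives a barrier that comes to 18.6 kcal/mol in free energy (low modes after Grimme, 1 atm) above the separated molecules at ωB97M-V/def2-TZVP//B3LYP-D3(BJ)/def2-SVP in the gas phase. The standard state is the remaining switch. With it the step has a barrier that comes to 15.4 kcal/mol in free energy (harmonic, 1 M) above the separated molecules at ωB97M-V/def2-TZVP//B3LYP-D3(BJ)/def2-SVP in the gas phase, and with the other treatment of the low modes it has a barrier that comes to 16.7 kcal/mol in free energy (low modes after Grimme, 1 M) above the separated molecules at ωB97M-V/def2-TZVP//B3LYP-D3(BJ)/def2-SVP in the gas phase.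

Every figure up to here starts from the separated molecules. Where else can the count begin? The two partners also form a complex, which is the minimum at the reactant end of the path. Counted from there, the step has a barrier that comes to 12.0 kcal/mol in electronic energy above the complex of the two partners at ωB97M-V/def2-TZVP//B3LYP-D3(BJ)/def2-SVP in the gas phase. The free-energy version of that count is a barrier that comes to 12.8 kcal/mol in free energy (harmonic, 1 atm) above the complex of the two partners at ωB97M-V/def2-TZVP//B3LYP-D3(BJ)/def2-SVP in the gas phase.

How far apart do the two starting points lie? Counted from the complex of the two partners the barrier in electronic energy at B3LYP-D3(BJ)/def2-SVP in the gas phase is 11.4 kcal/mol higher than counted from the separated molecules. Keep basis-set superposition in mind: with a double-zeta basis, partners that sit close use each other's basis functions, so the complex and the saddle point both come out a few kcal/mol too low relative to the separated molecules.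

Where does the step lead? The path ends with a reaction energy of -47.1 kcal/mol in electronic energy between the minima at the two ends of the path at ωB97M-V/def2-TZVP//B3LYP-D3(BJ)/def2-SVP in the gas phase. The same step shows a reaction energy of -40.9 kcal/mol in electronic energy between the minima at the two ends of the path at B3LYP-D3(BJ)/def2-SVP in the gas phase.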